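`C[C:2]#[N+:7][N-:8][C:1](c1ccc(Cl)cc1)=[CH2:3]`

On the left of the drawn step, C2 bears a methyl group and is triply bonded to N7, while C1 bears a para-chlorophenyl group and the methylene end, C3: `C[C:2]#[N+:7][N-:8][C:1](c1ccc(Cl)cc1)=[CH2:3]>>C[C:2]1=[N:7][N:8]=[C:1](c2ccc(Cl)cc2)[CH2:3]1`. N7 carries the formal positive charge and N8 the formal negative one. The step drawn here, read from left to right, is a 1,5-electrocyclisation of an N-vinyl nitrile imine. The one bond drawn as new is C2-C3, which joins the two ends of the chain C2-N7-N8-C1-C3. The product holds a five-membered ring. Within that chain, N8-C1 gains double-bond character and C1-C3 drops to a single bond. C2-N7 is drawn triple on the left and double on the right, and N8-N7 is drawn single on both sides.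

How close have C2 and C3 come at the top of the path, and what has happened to the bonds between them? The charges are IAO charges and the bond orders are of Wiberg's kind, in the IAO basis, at B3LYP-D3(BJ)/def2-SVP. The optimised structure has a C2-C3 distance of 2.41 Å at the transition state, against a C2-C3 distance of 1.51 Å at the product end of the path. The same structure has C2-C3 with a bond order of 0.31 at the transition state, C1-C3 with a bond order of 1.51 and N8-C1 with a bond order of 1.29. The remaining bonds of the chain appear as C2-N7 with a bond order of 2.06 and N8-N7 with a bond order of 1.34. Where on the path does this point lie? C2-C3 stands at 25% of its change in bond order, and the saddle point is early. The path runs in one stage.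

Does charge collect on either end of the new bond on the way up? For C2 the calculation has 0.02 e on C2 at the reactant end of the path and 0.07 e on C2 at the transition state. The other end of the new bond shows -0.38 e on C3 at the reactant end of the path and -0.39 e on C3 at the transition state.

How high is the climb, and where does the step end? Unless something else is named, an energy here is an electronic energy at ωB97M-V/def2-TZVP on geometries from B3LYP-D3(BJ)/def2-SVP in the gas phase, and a barrier is counted from the minimum at the reactant end of the path. The climb comes out as a barrier in electronic energy above the minimum at the reactant end of the path at ωB97M-V/def2-TZVP//B3LYP-D3(BJ)/def2-SVP in the gas phase that comes to 14.0 kcal/mol. The step closes with a reaction energy of -51.8 kcal/mol in electronic energy between the minima at the two ends of the path at ωB97M-V/def2-TZVP//B3LYP-D3(BJ)/def2-SVP in the gas phase.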